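How high is the barrier when this propargylic sulfenate reacts, and how far does that figure depend on the calculation behind it?

Take the step as drawn: `C[S:7][O:8][CH2:4][C:2]#[C:1]c1c(F)c(F)c(F)c(F)c1F>>C[S@@:7](=[O:8])[C:1](c1c(F)c(F)c(F)c(F)c1F)=[C:2]=[CH2:4]`. On the left, S7 carries a methyl group and a single bond to O8. O8 is bonded to the methylene carbon C4, which bears two hydrogens and links the oxygen to the alkyne carbon C2. C2 has a triple bond to C1, and C1 carries an aryl ring with a fluorine on each of its five remaining ring carbons. Neither alkyne carbon bears a hydrogen. The chain of S7, O8, C4, C2 and C1 runs from the sulfur to the carbon that holds the aryl ring.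

As drawn, from left to right, this step is a [2,3]-sigmatropic rearrangement of a propargylic sulfenate to an allenyl sulfoxide.

Five bonds change. C1-S7 forms, a new bond between the sulfur and the aryl-bearing alkyne carbon. C4-O8 breaks, and the methylene carbon loses its bond to oxygen. C2-C4 rises to a double bond, and O8-S7 rises to a double bond. C1-C2 drops from a triple bond to a double bond. At the saddle point the reacting atoms form a ring of five atoms: S7, O8, C4, C2 and C1. The methyl group on S7 and the fluorinated ring on C1 take part in none of these bond changes. New in the product is an allene running through C1, C2 and C4, with C4 as a methylene end, and a sulfoxide at S7, which bears the methyl group, O8 and C1 and is drawn with a defined configuration. C1 now bears both the sulfur and the aryl ring.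

Electronic energies in the gas phase, barriers from the reactant at its lowest located minimum; both levels on geometries from B3LYP-D3(BJ)/def2-SVP. At M06-2X/def2-TZVP this step's barrier is 25.6 kcal/mol, at ωB97M-V/def2-TZVP 23.7 kcal/mol: a move by -1.9 kcal/mol. The 65 steps of its class computed alike show -1.8 kcal/mol in the median for that change, eight of ten between -2.5 kcal/mol and -1.5 kcal/mol: this step lies inside that span. In eight of ten or more of these steps the class's median, added to the barrier at M06-2X/def2-TZVP, gave the barrier at ωB97M-V/def2-TZVP to within 0.7 kcal/mol: on a next step of the class computed alike allow for that much. For this step too the sum came within the allowance: 23.8 kcal/mol, 0.1 kcal/mol from its barrier at ωB97M-V/def2-TZVP; without the median added the miss is 1.9 kcal/mol; this step is one of the 65 steps counted.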